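I take `[H]/N=[C:8]1\O[NH:5][CH:10](O)[CH2:14]1>>O[CH:10]=[CH2:14].[H]/N=[C:8]1\O[NH:5]1` as the first reaction and start with its bonds. N5-C8 forms. C14-C8 breaks. C10-N5 breaks. C10-C14 rises to a double bond. I commit to that list and move on.

I take `C[C:12](N[CH3:4])=[C:9](N)[NH2:6]>>[H]/[N:6]=[C:9](\N)[C:12]1(C)N[CH2:4]1.[H][H]` as the second reaction and do the same. H6-H4 forms. C4-C12 forms. C4-H4 breaks. N6-H6 breaks. C9-C12 drops to a single bond. C9-N6 rises to a double bond. Two bonds form here and two break.

Now the molecules, and I go back to the first reaction. Its reactant, `[H]/N=[C:8]1/[CH2:14][CH:10](O)[NH:5]O1`, is a ring of five atoms. I walk round it from C8. I meet the ring oxygen, then N5, then C10, then C14, and C14 is bonded to C8 again. C8 carries an imine group outside the ring. N5 carries one hydrogen. C10 carries one hydrogen and a hydroxyl group. C14 is a methylene group. The ring oxygen sits between C8 and N5 and keeps both of its bonds.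

Next I follow the atoms to the end. C10 and C14 leave the ring as one unit. They become vinyl alcohol, `[CH2:14]=[CH:10]O`, with the hydroxyl group still on C10. The atoms C8, N5 and the ring oxygen remain and make `[H]/N=[C:8]1/[NH:5]O1`, a ring of three atoms. The imine group stays on C8. What is new at the end is that small ring and the carbon-carbon double bond of the enol. At the saddle point the reacting atoms form a ring of four atoms: N5, C8, C14 and C10.

The second reaction starts from `[CH3:4]N[C:12](C)=[C:9](N)[NH2:6]`, an open chain with no ring in it. C9 and C12 share a double bond. C12 carries a methyl group and the nitrogen of a methylamino group. C4 is the carbon on that nitrogen, and H4 is one of its hydrogens. C9 carries two amino groups. N6 is the nitrogen of one of them, and H6 is one of its hydrogens.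

I follow these atoms to the end too. C12, C4 and the chain nitrogen make a ring of three atoms in `[H]/[N:6]=[C:9](\N)[C:12]1(C)[CH2:4]N1`. The methyl group stays on C12. N6 keeps one hydrogen and is now an imine nitrogen on C9. The other amino group stays on C9. H6 and H4 leave as dihydrogen, `[H][H]`. At the saddle point the reacting atoms form a ring of six atoms: H6, H4, C4, C12, C9 and N6.

Now I look for what the two drawings share. Each ends with a ring of three atoms that holds a nitrogen. Each ends with an imine group on a carbon. The paths to those ends look different. The first reaction opens a ring of five atoms, and the second reaction builds its ring out of a chain. The first reaction carries oxygen, in the ring and in the hydroxyl group. The second reaction has carbon, nitrogen and hydrogen alone.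

I also note where the hydrogens sit. In the first reaction they sit on the imine nitrogen, N5, C10, C14 and the hydroxyl oxygen. In the second reaction they sit on the two methyl groups, the chain nitrogen and the two amino groups.

Holding the two drawings next to each other, I write down that one or more of the bonds that form or break in the second reaction end at a hydrogen atom, in the first reaction none does; both start from one molecule and end as more than one; the two are paired because their electronic barriers lie within 5.0 kcal/mol, their heavy atoms within three, they share no molecule and are not of one class.

Each barrier is counted from the minimum at the reactant end of the path; all stand at ωB97M-V/def2-TZVP on geometries from B3LYP-D3(BJ)/def2-SVP in the gas phase. A frequency calculation at B3LYP-D3(BJ)/def2-SVP gives the zero-point and thermal terms; the temperature is 298.15 K.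

The first reaction's barrier in kcal/mol: electronic energy 93.5; with zero-point energy 89.7; enthalpy 89.9; free energy (harmonic, 1 atm) 89.6; free energy (low modes after Grimme, 1 M) 89.5.

The second reaction's barrier in kcal/mol: electronic energy 96.1; with zero-point energy 90.0; enthalpy 89.4; free energy (harmonic, 1 atm) 91.0; free energy (low modes after Grimme, 1 M) 90.8.

A move of the standard state from 1 atm to 1 M changes neither free-energy barrier: one species goes in and one saddle point comes out in each reaction. The low modes' treatment after Grimme moves the first reaction's barrier by about 0.0 and the second's by about -0.2 kcal/mol in the last step, apart from the standard state.

The second reaction's barrier is the higher in both: by 2.6 kcal/mol in electronic energy and by 1.3 kcal/mol in free energy (low modes after Grimme, 1 M), a gap narrower by 1.3 kcal/mol. Step by step, the first reaction's barrier less the second's changes by +2.3 with zero-point energy, by +0.8 on the way to enthalpy, by -1.9 on the way to free energy and by +0.1 kcal/mol in the last step; a plus raises the first reaction's barrier against the second's. The largest of the four parts is that of zero-point energy; in 81 of every 100 pairs of this kind (a hydrogen at the changing bonds in one reaction alone; both from one molecule to more than one) chosen as this one is, computed alike, in which one step leads at all, the same step leads; zero-point energy and the step to free energy pull against each other. With zero-point energy the second reaction's barrier changes by -6.1 and the first reaction's by -3.8 kcal/mol: the lower step is the second reaction's.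

I go back to the second reaction's drawing, where C4-H4 breaks in the methyl group on the chain nitrogen.

The drawings show six bonds to hydrogen at the start of the first reaction and eleven at the start of the second. The first reaction has six modes above 2,500 cm-1 in the reactant and six at the saddle point; the second has eleven and nine; in both the first count equals the number of bonds to hydrogen atoms; the second reaction has two such modes fewer at its saddle point and two bonds to hydrogen that break, C4-H4 and N6-H6; the first reaction has none fewer and none that breaks. Of the two zero-point steps the modes above 2,500 cm-1 give +0.1 in the first reaction and -9.0 kcal/mol in the second, the lower in the second reaction; all other modes together give -3.9 in the first and +2.9 kcal/mol in the second. The zero-point step is the lower where a hydrogen is among the atoms whose bonds form or break, as in 82 of 100 pairs of this kind; here every pair of the kind is counted, whichever step leads, and only the two zero-point steps are compared. The modes above 2,500 cm-1 are the stretches of the bonds to hydrogen; in the second reaction the two bonds to hydrogen that break have no such stretch at the saddle point, and these stretches' zero-point energy comes off the barrier; the modes above 2,500 cm-1 put 9.1 kcal/mol between the two zero-point steps, and all other modes together close 6.8 kcal/mol of that gap again.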